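Notes on this step, starting from what sits on the reacting atoms. In `[CH2:6]=[S+:5][O-:9]`, C6 is a methylene end with two hydrogens, double-bonded to S5. S5 carries a formal plus charge and a single bond to O9, and O9 carries a formal minus charge. Neither S5 nor O9 has any other substituent. In `Fc1c(F)c(F)c([C:2]#[CH:4])c(F)c1F`, C2 and C4 share a terminal triple bond: C4 bears one hydrogen, and C2 bears a pentafluorophenyl ring. That ring has a fluorine on each of its five carbons that are not attached to C2, so the two ring carbons flanking the attachment point both carry fluorine.

The whole step as drawn: `[CH2:6]=[S+:5][O-:9].Fc1c(F)c(F)c([C:2]#[CH:4])c(F)c1F>>Fc1c(F)c(F)c([C:2]2=[CH:4][O:9][S:5][CH2:6]2)c(F)c1F`.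

As drawn, from left to right, this step is a 1,3-dipolar cycloaddition of a sulfine (a thiocarbonyl oxide) to an alkyne.

Two bonds form, both between the two molecules: C6-C2 and O9-C4. The orientation can be read straight off the labels: the methylene carbon joins the alkyne carbon that bears the fluorinated ring, and the oxygen joins the alkyne carbon that bears hydrogen. C6-S5 drops to a single bond. C2-C4 is drawn triple in the alkyne and double in the product. At the saddle point the reacting atoms form a ring of five atoms.

The product, `Fc1c(F)c(F)c([C:2]2=[CH:4][O:9][S:5][CH2:6]2)c(F)c1F`, has a new ring closed by the two new bonds, and it has no formal charges. C2 now bears the fluorinated ring, C6 and the double bond to C4. C4 bears its hydrogen and O9. C6 keeps its two hydrogens and sits between C2 and S5. O9 links C4 to S5.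

On geometries from B3LYP-D3(BJ)/def2-SVP throughout: electronic energies in the gas phase, with barriers from the separated molecules.

The barrier of this step: 18.7 kcal/mol at B3LYP/def2-SVP; 12.1 kcal/mol at B3LYP-D3(BJ)/def2-SVP; the move, -6.6 kcal/mol.

The class's own record, 511 steps computed alike: a median move of -8.9 kcal/mol, eight of ten from -10.6 kcal/mol to -6.8 kcal/mol: this step lies over the upper end of that span.

In eight of ten or more of these steps the class's median, added to the barrier at B3LYP/def2-SVP, gave the barrier at B3LYP-D3(BJ)/def2-SVP to within 2.1 kcal/mol: on a next step of the class computed alike allow for that much.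

On this step itself 18.7 kcal/mol with the median added gives 9.8 kcal/mol, 2.3 kcal/mol from the 12.1 kcal/mol at B3LYP-D3(BJ)/def2-SVP: outside that allowance. A basis as small as def2-SVP describes oxidised sulfur poorly. B3LYP-D3(BJ)/def2-SVP puts this step's barrier too low: on the same geometries ωB97M-V/def2-TZVP gives 22.7 kcal/mol.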